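When boron moves from carbon to oxygen in this step, how far has each bond come at the saddle point? Let us put the step on the board: `C1CO[B:6]([CH2:3][C:7]#[C:1]C2CC2)O1.FC(F)(F)[CH:9]=[O:8]>>FC(F)(F)[C@@H:9]([C:1](C1CC1)=[C:7]=[CH2:3])[O:8][B:6]1OCCO1`. The step drawn here, read from left to right, is a propargylboration of an aldehyde, in which the far end of the triple bond takes the carbonyl carbon over a ring of six. Partner A is `[C:7](#[C:1]C1CC1)[CH2:3][B:6]1OCCO1`, which bears C1, C3, B6 and C7, and partner B is `[O:8]=[CH:9]C(F)(F)F`, which bears O8 and C9.

We read the drawing atom by atom. B6 sits on the methylene carbon C3, and C3 is joined to C7 of the triple bond. The far carbon of that triple bond, C1, carries the cyclopropyl ring. In partner B, the carbonyl carbon C9 bears the trifluoromethyl group and one hydrogen. Two bonds form, C1-C9 and B6-O8, and one breaks, C3-B6. In the product, C7-C3 rises to a double bond and O8-C9 drops to a single bond, while C1-C7 is drawn double there.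

That leaves us with open questions. Does B6-O8 run ahead of C1-C9, or do the two keep pace? What does each partner pay to reach the saddle point?

We go to the saddle point, which has a single imaginary frequency of 182i cm-1. The optimised structure has C1-C9 at 2.31 Å and B6-O8 at 1.57 Å and C3-B6 at 1.71 Å at the transition state. To judge progress we need a yardstick: by bond order is meant the Wiberg bond order in the IAO basis, by charge the IAO charge, at B3LYP-D3(BJ)/def2-SVP. At this point we find C1-C9 with a bond order of 0.25 at the transition state, B6-O8 with a bond order of 0.65 and C3-B6 with a bond order of 0.70.

Which of the new bonds has come further? B6-O8 is further along than C1-C9 at the transition state. In numbers, B6-O8 has covered 58% of the way to its product bond order at the transition state, and C1-C9 has covered 25% of the way to its product bond order. And the carbon-boron bond? C3-B6 has covered 26% of the way to its product bond order, and at the transition state, B6-O8 is further along than C3-B6.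

Where between the two ends does the saddle point lie? The three forming and breaking bonds have made 36% of their change in bond order on average at the transition state, and the transition state is early.

Now we turn to energies. What follows is electronic energy at ωB97X-D/def2-TZVP on geometries from B3LYP-D3(BJ)/def2-SVP in the gas phase, with each barrier counted from the complex of the two partners, wherever nothing else is named. What does it cost to bend each partner into shape? The electronic distortion energy of partner B at B3LYP-D3(BJ)/def2-SVP in the gas phase, 10.3 kcal/mol, is smaller than that of partner A, 32.3 kcal/mol. Against that cost stands an electronic interaction energy of -45.3 kcal/mol between the two distorted partners at the transition state at B3LYP-D3(BJ)/def2-SVP in the gas phase.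

How high is the saddle point? The calculation gives a barrier of 14.3 kcal/mol above the complex of the two partners, in electronic energy at ωB97X-D/def2-TZVP//B3LYP-D3(BJ)/def2-SVP in the gas phase.

And where does the step end? On the far side we arrive at a reaction energy that comes to -38.9 kcal/mol between the minima at the two ends of the path, in electronic energy at ωB97X-D/def2-TZVP//B3LYP-D3(BJ)/def2-SVP in the gas phase.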